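`CC[CH:8]=[N+:2]=[N-:3].CC[C:4]#[C:6]C`

Five atoms form the ring at the saddle point, C8, N2, N3, C4 and C6, and I read them off this step: `CC[CH:8]=[N+:2]=[N-:3].CC[C:4]#[C:6]C>>CC[C@H:8]1[N:2]=[N:3][C:4](CC)=[C:6]1C`. The step drawn here, read from left to right, is a 1,3-dipolar cycloaddition of a diazo compound to an alkyne.

I go through the atoms one by one. C8 is the diazo carbon. It carries an ethyl group and one hydrogen, and it is bonded to N2. N2 is the middle nitrogen and N3 the end nitrogen. On the alkyne, C4 carries an ethyl group and C6 carries a methyl group. Now the bonds. Two bonds form: C8-C6 and N3-C4. C8-N2 drops to a single bond. C6-C4 is drawn triple on the left and double on the right. That settles the atoms. I still need a height for the step.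

The saddle point and the minima on both sides were optimised at B3LYP-D3(BJ)/def2-SVP. Every other level here is a single point on those structures. Three questions stand open. How high is the barrier at the geometry's own level? What do the other levels give? How far does each stand from the geometry's own level?

Unless something else is named, an energy here is an electronic energy at B3LYP-D3(BJ)/def2-SVP in the gas phase and a barrier is counted from the separated molecules. I start at the geometry's own level, where the calculation gives a barrier of 14.0 kcal/mol in electronic energy above the separated molecules at B3LYP-D3(BJ)/def2-SVP in the gas phase.

Now I change the basis set and keep the rest. That single point yields a barrier of 16.3 kcal/mol in electronic energy above the separated molecules at B3LYP-D3(BJ)/def2-TZVP//B3LYP-D3(BJ)/def2-SVP in the gas phase.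

Next I swap one functional for another on that basis set. This single point comes to a barrier of 19.4 kcal/mol in electronic energy above the separated molecules at ωB97X-D/def2-TZVP//B3LYP-D3(BJ)/def2-SVP in the gas phase.

I turn to the whole step, from the starting molecules to the product, and take the levels in that order. I begin with a reaction energy of -56.0 kcal/mol in electronic energy between the separate, relaxed molecules of the two sides at B3LYP-D3(BJ)/def2-SVP in the gas phase. The changed basis set brings a reaction energy of -50.6 kcal/mol in electronic energy between the separate, relaxed molecules of the two sides at B3LYP-D3(BJ)/def2-TZVP//B3LYP-D3(BJ)/def2-SVP in the gas phase. The other functional brings a reaction energy of -57.2 kcal/mol in electronic energy between the separate, relaxed molecules of the two sides at ωB97X-D/def2-TZVP//B3LYP-D3(BJ)/def2-SVP in the gas phase.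

That leaves the shifts of the barrier, and I keep the same order. For the changed basis set, with B3LYP-D3(BJ)/def2-SVP as the reference, B3LYP-D3(BJ)/def2-TZVP//B3LYP-D3(BJ)/def2-SVP gives a barrier, counted from the separated molecules, that is 2.3 kcal/mol higher, in electronic energy in the gas phase. For the other functional, with B3LYP-D3(BJ)/def2-SVP as the reference, ωB97X-D/def2-TZVP//B3LYP-D3(BJ)/def2-SVP gives a barrier, counted from the separated molecules, that is 5.4 kcal/mol higher, in electronic energy in the gas phase.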